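`O=S(=O)(c1ccccc1)[N:2]=[N+:4]=[N-:6].C[C:5]#[CH:8]`

Notes to self on what "the barrier" means for this step. Bonds to make: N2-C8 and N6-C5, in `O=S(=O)(c1ccccc1)[N:2]=[N+:4]=[N-:6].C[C:5]#[CH:8]>>C[c:5]1[n:6][n:4][n:2](S(=O)(=O)c2ccccc2)[cH:8]1`. N2 carries the phenylsulfonyl group, C5 the methyl group, C8 its hydrogen. The three nitrogens N2, N4 and N6 of the chain and the two alkyne carbons C5 and C8 close into a ring of five atoms, with N6 joined to C5 and N2 joined to C8.

As drawn, from left to right, this step is a 1,3-dipolar cycloaddition of an azide to an alkyne.

Two molecules go in, and one saddle point lies between them and the ring. Still, one saddle point can carry several numbers. How high is it? In which kind of energy? Counted from where, and what happens to the number when that choice changes?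

Fix the convention before any number: unless something else is named, barriers are counted from the separated molecules and given in electronic energy, in the gas phase, at ωB97M-V/def2-TZVP//B3LYP-D3(BJ)/def2-SVP. On that footing the calculation finds a barrier of 20.4 kcal/mol at ωB97M-V/def2-TZVP//B3LYP-D3(BJ)/def2-SVP in the gas phase, in electronic energy, above the separated molecules.

Now walk along the kinds of energy, one rung at a time. The next rung is a barrier of 21.3 kcal/mol at ωB97M-V/def2-TZVP//B3LYP-D3(BJ)/def2-SVP in the gas phase, in electronic energy with zero-point energy, above the separated molecules. Then comes a barrier of 20.8 kcal/mol at ωB97M-V/def2-TZVP//B3LYP-D3(BJ)/def2-SVP in the gas phase, in enthalpy, above the separated molecules. The free energy of activation is the difference in free energy between the saddle point and the starting point, the quantity that enters the rate of the step. Its first version here is a barrier of 32.5 kcal/mol at ωB97M-V/def2-TZVP//B3LYP-D3(BJ)/def2-SVP in the gas phase, in free energy (harmonic, 1 atm), above the separated molecules. The treatment of the low modes is the next switch, and it brings a barrier of 33.1 kcal/mol at ωB97M-V/def2-TZVP//B3LYP-D3(BJ)/def2-SVP in the gas phase, in free energy (low modes after Grimme, 1 atm), above the separated molecules. Then the standard state: the harmonic treatment comes to a barrier of 30.6 kcal/mol at ωB97M-V/def2-TZVP//B3LYP-D3(BJ)/def2-SVP in the gas phase, in free energy (harmonic, 1 M), above the separated molecules. The low-mode treatment on that same standard state comes to a barrier of 31.2 kcal/mol at ωB97M-V/def2-TZVP//B3LYP-D3(BJ)/def2-SVP in the gas phase, in free energy (low modes after Grimme, 1 M), above the separated molecules.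

All of that counts from the separated molecules. The other starting point is the complex of the two partners, the minimum at the reactant end of the path. From this zero the calculation has a barrier of 22.5 kcal/mol at ωB97M-V/def2-TZVP//B3LYP-D3(BJ)/def2-SVP in the gas phase, in electronic energy, above the complex of the two partners. The free-energy entry for this zero is a barrier of 25.0 kcal/mol at ωB97M-V/def2-TZVP//B3LYP-D3(BJ)/def2-SVP in the gas phase, in free energy (harmonic, 1 atm), above the complex of the two partners, and the low-mode one is a barrier of 24.1 kcal/mol at ωB97M-V/def2-TZVP//B3LYP-D3(BJ)/def2-SVP in the gas phase, in free energy (low modes after Grimme, 1 atm), above the complex of the two partners.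

How far apart do the two zeros lie? Counted from the complex of the two partners the barrier in electronic energy at B3LYP-D3(BJ)/def2-SVP in the gas phase is 5.0 kcal/mol higher than counted from the separated molecules. The depth of the complex is no sharp number here: in a double-zeta basis close partners borrow each other's basis functions, and that lowers both the complex and the transition state by a few kcal/mol against the separated molecules.

Last question: where does the step lead? It ends in the ring `C[c:5]1[cH:8][n:2](S(=O)(=O)c2ccccc2)[n:4][n:6]1`, with the phenylsulfonyl group on N2 and the methyl group on C5. The step has a -61.8 kcal/mol reaction energy at B3LYP-D3(BJ)/def2-SVP in the gas phase, in electronic energy, between the minima at the two ends of the path. The step shows a -63.4 kcal/mol reaction energy at ωB97M-V/def2-TZVP//B3LYP-D3(BJ)/def2-SVP in the gas phase, in electronic energy, between the minima at the two ends of the path.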